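We begin with what the forecaster could see: two structures, the bonds that change, the level, the medium and the question put to it. It could see no number from the calculation. Let us put the same drawing on the board: `[CH2:1]=[NH+:5][CH2-:2].N#CC[C:4]#[CH:3]>>N#CC[C:4]1=[CH:3][CH2:1][NH:5][CH2:2]1`. As drawn, from left to right, this step is a 1,3-dipolar cycloaddition of an azomethine ylide to an alkyne. Partner A is `[CH2:1]=[NH+:5][CH2-:2]`, which bears C1, C2 and N5, and partner B is `[CH:3]#[C:4]CC#N`, which bears C3 and C4. In partner A, the carbons C1 and C2 stand on either side of N5, and the drawing puts a formal plus on N5 and a formal minus on C2. In partner B, C3 is the terminal carbon of the triple bond and C4 carries the cyanomethyl group. The new bonds are C1-C3 and C2-C4, and they close a five-membered ring that holds N5.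

Now we follow the forecaster's thinking. The forecaster reasoned that an unsubstituted ylide should be a very reactive dipole. It expected that reactivity to settle the barrier above the separated molecules. The forecaster reasoned that the two ends of the ylide were alike, and that any difference had to come from the alkyne. It expected the terminal carbon C3 to be the more accessible end, with the larger orbital coefficient. The forecaster concluded that C1-C3 should be the more advanced bond and the shorter one. The substituent on C4 should hinder approach, so C2-C4 should lag and should stay longer. Given that barrier and a strongly exothermic reaction, the forecaster concluded that the transition state should be early. Both forming bonds should then still be long.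

Let us turn to the calculation, and we start with the heights. One convention goes on the board before any energy: unless the sentence names something else, read every energy as electronic energy with zero-point energy at ωB97M-V/def2-TZVP on geometries from B3LYP-D3(BJ)/def2-SVP in the gas phase and every barrier as measured from the separated molecules. The optimised saddle point has a single imaginary frequency of 270i cm-1, and it comes with a barrier of 5.1 kcal/mol at ωB97M-V/def2-TZVP//B3LYP-D3(BJ)/def2-SVP in the gas phase, in electronic energy with zero-point energy, above the complex of the two partners. From the other starting point we write down a barrier of -0.2 kcal/mol at ωB97M-V/def2-TZVP//B3LYP-D3(BJ)/def2-SVP in the gas phase, in electronic energy with zero-point energy, above the separated molecules, and the blind forecast of 7.0 kcal/mol for the barrier in electronic energy with zero-point energy above the separated molecules at ωB97M-V/def2-TZVP//B3LYP-D3(BJ)/def2-SVP in the gas phase lies 7.2 kcal/mol over the calculated value. The separated molecules first bind to a complex that lies 5.3 kcal/mol below them; the saddle point lies above that complex and below the separated molecules: hence the minus sign. At the other end of the path we write a -85.2 kcal/mol reaction energy at ωB97M-V/def2-TZVP//B3LYP-D3(BJ)/def2-SVP in the gas phase, in electronic energy with zero-point energy, between the separate, relaxed molecules of the two sides.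

What does reaching the saddle point cost each partner? The electronic distortion energy of partner B at B3LYP-D3(BJ)/def2-SVP in the gas phase, 5.8 kcal/mol, is larger than that of partner A, 3.8 kcal/mol. On the other side of the ledger we have an electronic interaction energy of -13.4 kcal/mol between the two distorted partners at the transition state at B3LYP-D3(BJ)/def2-SVP in the gas phase.

Next we look at the geometry, one new bond at a time. At the terminal end of the alkyne, the structure has C1-C3 at 2.55 Å at the transition state, and the forecast of 2.20 Å for C1-C3 is 0.35 Å shorter than the calculated value. At the substituted end we read C2-C4 at 2.53 Å, and the forecast of 2.35 Å for C2-C4 is 0.18 Å shorter than the calculated value. Side by side, C1-C3 at the transition state, 2.55 Å, and C2-C4, 2.53 Å, are about the same. For scale, the finished ring has C1-C3 at 1.51 Å at the product end of the path and C2-C4 at 1.52 Å.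

We need one more convention before we ask how far the bonds have come: by bond order is meant the Wiberg bond order in the IAO basis, by charge the IAO charge, at B3LYP-D3(BJ)/def2-SVP. For the new bonds, the saddle point has a bond order of 0.20 for C1-C3 at the transition state and a bond order of 0.18 for C2-C4. The bonds of the two partners show a bond order of 1.38 for C1-N5, a bond order of 2.67 for C3-C4 and a bond order of 1.36 for N5-C2.

What does the whole path look like? The path has a single stage, and along the path C1-C3 and C2-C4 change together. How do the two new bonds share the motion across the saddle point? C1-C3 makes up 48% of the stretching of the two forming bonds in the imaginary mode, and C2-C4 makes up 52% of the stretching of the two forming bonds in the imaginary mode. Our last question is where the saddle point stands between the two ends. At the transition state, C1-C3 and C2-C4 are about equally far along, and on average the two forming bonds stand at 18% of their change in bond order at the transition state. The blind forecast that the transition state would be early holds: the transition state is early.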